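`[H]/N=[C:4]1/[C:6](N)([NH2:2])[C:9]1(C)C`

The C4-C9 bond of the starting molecule is one that the opening step breaks. The molecule is `[H]/N=C1\C(C)(C)C1(N)N`, with labels `[H]/N=[C:4]1/[C:6](N)([NH2:2])[C:9]1(C)C`, and it is a ring of three carbon atoms. C4 bears the imino nitrogen, which lies outside the ring and is joined to it by a double bond. C9 bears two methyl groups. C6 bears two amino groups, and the nitrogen of one of them is N2. In this drawing N2 is bonded to C6, C6 is bonded to C4, and N2 and C4 are separated by C6. Which bonds change between this structure and the next? In step 1 C4-N2 forms and C4-C9 and C6-N2 break.

What molecule does that give? The product is `[H]/N=C(/N)C(N)=C(C)C`, with labels `[H]/N=[C:4](/[NH2:2])[C:6](N)=[C:9](C)C`, and it is an open chain. With C4-C9 broken, the small ring of the reactant is opened. In the reactant N2 sits on C6; in the product it sits on C4. C4 is then bonded to three atoms: the imino nitrogen, the amino nitrogen N2 and C6. C6 keeps one amino group, and C6-C9 rises to a double bond, with both methyl groups on C9. The carbon row of the product reads C4, C6, C9.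

At the saddle point the reacting atoms form a ring of four atoms: C4, N2, C6 and C9. How far has each bond of this ring changed there? For the numbers that answer this, charges are IAO charges and bond orders are Wiberg bond orders in the IAO basis, at B3LYP-D3(BJ)/def2-SVP on the data set's geometries. The optimised structure has 1.48 Å for C4-N2 and 2.69 Å for C4-C9 and 1.67 Å for C6-N2 at the saddle point of step 1. The three bonds that form or break show a C4-N2 bond order of 0.93, a C4-C9 bond order of 0.19 and a C6-N2 bond order of 0.63. The remaining bond of the ring shows a C6-C9 bond order of 1.46.

How high does this saddle point lie? A barrier counts from the molecule before its step, optimised on its own; all energies are electronic energies, without zero-point or thermal corrections, at B3LYP-D3/TZVP in the gas phase. Energies: the RGD1 data set's own, at B3LYP-D3/TZVP; bond orders and charges: ours, at B3LYP-D3(BJ)/def2-SVP on its geometries; the set tied each saddle point to its reaction by a trained classifier and reports no path followed from any of them at a DFT level. The calculation gives a barrier of 54.1 kcal/mol for step 1. Between the two sides it finds a reaction energy of -36.7 kcal/mol for step 1. The way back has a reverse barrier of 90.8 kcal/mol for step 1.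

Our convention, and no finding, settles which of several like atoms carries a label into the next step; apart from that an atom keeps its label through the whole chain.

The second step has the open chain as its reactant. There N2 is bonded to C4, C4 to C6, and C6 to C9 by the double bond. N2 and C9 are the two outer atoms of this row of four. N2 is a plain amino nitrogen with three bonds, and C9 bears its two methyl groups. What changes here? In step 2 C9-N2 forms.

The product is `[H]/N=C1/[NH2+]C(C)(C)[C-]1N`, with labels `[H]/N=[C:4]1/[NH2+:2][C:9](C)(C)[C-:6]1N`, and it is a four-membered ring. Its ring atoms are C4, N2, C9 and C6. N2 has four bonds in this drawing, two to hydrogen atoms, one to C4 and one to C9, and it is drawn with a positive formal charge. C6-C9 drops to a single bond. C6 has three bonds, to C4, to C9 and to its amino nitrogen, and it is drawn with a negative formal charge. The imino nitrogen lies outside the ring on C4, and the two methyl groups stand on C9, which has four single bonds.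

At the saddle point of this ring closure the reacting atoms form a ring of four atoms. How close are N2 and C9 there, and what has become of the other three ring bonds? The computed geometry has C9-N2 measuring 1.90 Å at the saddle point of step 2 and a C9-N2 bond order of 0.54. The other ring bonds show a C6-C9 bond order of 1.14, a C6-C4 bond order of 1.31 and a C4-N2 bond order of 0.89. The ring closure comes with a barrier of 63.2 kcal/mol for step 2. Its two sides are set apart by a reaction energy of 52.3 kcal/mol for step 2. The way back has a reverse barrier of 10.9 kcal/mol for step 2.

From the first structure to the last, by the labels: C4-N2 and C9-N2 are there at the end and were not at the start; C4-C9 and C6-N2 were there at the start and are not at the end. What other steps lead out of the open chain, and how high are their barriers? These questions are left unanswered.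

We have joined these steps, which the data set holds as separate entries: one entry's product is the next entry's reactant, and its energies in the two entries agree within 0.05 kcal/mol. The numbers do not say that a molecule would take this road.

One matter is how the two barriers stand to one another. Step 2 has the largest barrier, 63.2 kcal/mol, which is also the largest rise to any later saddle point: judged by electronic energy, it is the slowest step of this chain. The highest point of this chain, the saddle point of step 1, does not belong to its slowest step: the largest barrier is step 2's.

The other matter is where the sides and the saddle points lie on one common scale. The end of this chain lies 15.6 kcal/mol above the starting molecule. Step 2's barrier, 63.2 kcal/mol, is counted from the product of step 1, which lies 36.7 kcal/mol below the starting molecule: so the saddle point of step 2 lies 26.5 kcal/mol above the starting molecule. The saddle point of step 1, 54.1 kcal/mol above the starting molecule, is the highest point of this chain.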